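I look at the reacting atoms in `F[C:7]([CH:2]=[CH2:4])=[CH2:8].C[C:6](C)=[CH:5]C(=O)C(F)(F)F>>C[C:6]1(C)[CH2:4][CH:2]=[C:7](F)[CH2:8][C@H:5]1C(=O)C(F)(F)F`. C7 carries the fluorine. C4 and C8 are methylene ends. C5 carries the trifluoroacetyl group. C6 carries two methyl groups. The step drawn here, read from left to right, is a Diels-Alder reaction. Two bonds form: C4-C6 and C8-C5. C4-C2 drops to a single bond. C7-C8 drops to a single bond. C6-C5 drops to a single bond. C2-C7 rises to a double bond. The drawn product has a ring of six atoms.

How hard is this step? The forecaster reasoned that the trifluoroacetyl group should leave C5 and C6 electron poor. It reasoned that the two methyl groups on C6 should hinder the approach of C4. The forecaster expected a barrier above that of a simple activated enone. It expected the step to give off energy, since two pi bonds would be traded for two sigma bonds. The forecaster thought the new quaternary carbon should trim that release somewhat.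

Now I want a number. Here the level is ωB97M-V/def2-TZVP//B3LYP-D3(BJ)/def2-SVP in the gas phase, energies are told in electronic energy and a barrier is measured from the separated molecules, save where something else is named. The transition state has its reacting atoms in a ring of six atoms, and it is endo, with the trifluoroacetyl carbonyl group s-cis to the reacting C6-C5 double bond. The calculation gives a barrier that comes to 22.0 kcal/mol above the separated molecules, in electronic energy at ωB97M-V/def2-TZVP//B3LYP-D3(BJ)/def2-SVP in the gas phase. The blind forecast of 21.0 kcal/mol for the barrier in electronic energy above the separated molecules at ωB97M-V/def2-TZVP//B3LYP-D3(BJ)/def2-SVP in the gas phase lies 1.0 kcal/mol under the calculated value and counts as a hit.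

I go through the kinds of energy one at a time. With zero-point energy I write down a barrier that comes to 23.8 kcal/mol above the separated molecules, in electronic energy with zero-point energy at ωB97M-V/def2-TZVP//B3LYP-D3(BJ)/def2-SVP in the gas phase. Enthalpy comes next, with a barrier that comes to 22.8 kcal/mol above the separated molecules, in enthalpy at ωB97M-V/def2-TZVP//B3LYP-D3(BJ)/def2-SVP in the gas phase. Free energy brings me to a barrier that comes to 38.1 kcal/mol above the separated molecules, in free energy (harmonic, 1 atm) at ωB97M-V/def2-TZVP//B3LYP-D3(BJ)/def2-SVP in the gas phase. Treating the low modes separately, I get a barrier that comes to 38.5 kcal/mol above the separated molecules, in free energy (low modes after Grimme, 1 atm) at ωB97M-V/def2-TZVP//B3LYP-D3(BJ)/def2-SVP in the gas phase. The standard state of a free energy says at what pressure or concentration each molecule is counted, and for dissolved species it is a fixed concentration. The harmonic treatment on that state comes to a barrier that comes to 36.2 kcal/mol above the separated molecules, in free energy (harmonic, 1 M) at ωB97M-V/def2-TZVP//B3LYP-D3(BJ)/def2-SVP in the gas phase. The low-mode treatment on that state stands at a barrier that comes to 36.6 kcal/mol above the separated molecules, in free energy (low modes after Grimme, 1 M) at ωB97M-V/def2-TZVP//B3LYP-D3(BJ)/def2-SVP in the gas phase.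

Now the method itself. Keeping the structures of the saddle point and of the minima on both sides as B3LYP-D3(BJ)/def2-SVP gave them, the barrier in electronic energy above the separated molecules in the gas phase is 15.3 kcal/mol at B3LYP-D3(BJ)/def2-SVP, 17.5 kcal/mol at M06-2X/6-31G(d), 18.9 kcal/mol at ωB97X-D/def2-SVP, 23.1 kcal/mol at ωB97X-D/def2-TZVP and 22.0 kcal/mol at ωB97M-V/def2-TZVP. I take the shifts one by one. Set against B3LYP-D3(BJ)/def2-SVP, M06-2X/6-31G(d)//B3LYP-D3(BJ)/def2-SVP raises the barrier, counted from the separated molecules, by 2.2 kcal/mol; both barriers are in electronic energy in the gas phase. I note the next one. Set against B3LYP-D3(BJ)/def2-SVP, ωB97X-D/def2-SVP//B3LYP-D3(BJ)/def2-SVP raises the barrier, counted from the separated molecules, by 3.6 kcal/mol; both barriers are in electronic energy in the gas phase. One shift remains for me. Set against B3LYP-D3(BJ)/def2-SVP, ωB97X-D/def2-TZVP//B3LYP-D3(BJ)/def2-SVP raises the barrier, counted from the separated molecules, by 7.8 kcal/mol; both barriers are in electronic energy in the gas phase.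

Where does the step lead? I write down a reaction energy that comes to -39.7 kcal/mol between the minima at the two ends of the path, in electronic energy at ωB97M-V/def2-TZVP//B3LYP-D3(BJ)/def2-SVP in the gas phase. I add a reaction energy that comes to -35.5 kcal/mol between the minima at the two ends of the path, in electronic energy at B3LYP-D3(BJ)/def2-SVP in the gas phase. I also note a reaction energy that comes to -41.4 kcal/mol between the separate, relaxed molecules of the two sides, in electronic energy at ωB97M-V/def2-TZVP//B3LYP-D3(BJ)/def2-SVP in the gas phase. The blind forecast of -36.0 kcal/mol for the reaction energy in electronic energy between the separate, relaxed molecules of the two sides at ωB97M-V/def2-TZVP//B3LYP-D3(BJ)/def2-SVP in the gas phase lies 5.4 kcal/mol over the calculated value.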